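`FC(F)(F)O[C@H:5]1[CH:6]=[CH:3][O:1]1>>FC(F)(F)O/[CH:5]=[CH:6]/[CH:3]=[O:1]`

`C[Si](C)(C)[C@H:5]1[CH:6]=[CH:3][O:1]1>>C[Si](C)(C)/[CH:5]=[CH:6]/[CH:3]=[O:1]`

As drawn, from left to right, either reaction is a four-electron ring opening of a 2H-oxete.

The single change between the two structures is the group on C5: the trifluoromethoxy member carries a trifluoromethoxy group there, joined through its oxygen, and the trimethylsilyl member carries a trimethylsilyl group, joined through silicon. Each reactant is a four-membered ring of one oxygen and three carbons, with one carbon-carbon double bond in the ring. In both reactions one bond breaks, O1-C5, and the ring opens. C3-C6 drops to a single bond, C6-C5 rises to a double bond, and O1-C3 rises to a double bond. The changed group sits directly on C5, one end of the bond that breaks. The product of each member is an open-chain aldehyde, with C3 as the aldehyde carbon and the group on C5 at the other end of the chain.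

The numbers compared are barriers at B3LYP-D3(BJ)/def2-SVP in the gas phase; no lower barrier is named where the two lie within 1.0 kcal/mol; both kinds of energy are asked on one set of geometries, optimised at B3LYP-D3(BJ)/def2-SVP, with the harmonic frequencies from there; the zero of both barriers is the reactant at its lowest located minimum; for the free energies every molecule counts as an ideal gas at 1 atm and 298.15 K.

In electronic energy the calculation gives 16.5 kcal/mol for the trifluoromethoxy member and 25.4 kcal/mol for the trimethylsilyl member, a gap of 8.9 kcal/mol with the trifluoromethoxy member as the lower.

The trifluoromethoxy member comes to a barrier of 15.1 kcal/mol in free energy, the trimethylsilyl member to one of 23.1 kcal/mol; between the two lies a gap of 8.0 kcal/mol, the trifluoromethoxy member being the lower.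

Going from electronic energy to free energy, the barrier of the trifluoromethoxy member moves by -1.4 kcal/mol, that of the trimethylsilyl member by -2.3 kcal/mol; taken as the trimethylsilyl member's barrier less the trifluoromethoxy member's, the gap is +8.9 kcal/mol in electronic energy and +8.0 kcal/mol in free energy, a move of 0.9 kcal/mol.

Over 368 counted pairs, made of 264 reactions of this class, a single barrier moves by a median of 1.9 kcal/mol, the gap of a pair by a median of 0.4 kcal/mol, signs left aside; eight of ten gaps keep within 1.0 kcal/mol; of the 296 pairs whose gap is called in electronic energy, the order is kept in free energy by 282, turned round by none and too close to call for 14; this pair is among those counted.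

As for a further pair of this class, the estimate of the gap in free energy is the gap in electronic energy, to within 1.0 kcal/mol in eight cases of ten; a barrier by itself moves by 1.9 kcal/mol in the median, at least twice as far as a gap (0.4 kcal/mol); the 1.0 kcal/mol comes from the spread of the gaps' moves and holds nothing of the error of the harmonic treatment.

This pair's gap moves by 0.9 kcal/mol, within the 1.0 kcal/mol that eight of ten keep; the pair's order holds: the trifluoromethoxy member has the lower barrier in electronic energy and in free energy.

How often such an estimate holds was counted on some computed cases of the class; for further cases it may hold less often.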